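`C/[CH:4]=[CH:1]\CO.FC(F)(F)[C:7](=[O:2])[O:8][OH:5]>>C[C@@H:4]1[C@H:1](CO)[O:5]1.FC(F)(F)[C:7]([OH:2])=[O:8]`

`C/[CH:4]=[CH:1]\C#N.FC(F)(F)[C:7](=[O:2])[O:8][OH:5]>>C[C@@H:4]1[C@H:1](C#N)[O:5]1.FC(F)(F)[C:7]([OH:2])=[O:8]`

The two reactions shown share their class: either one, taken from left to right as drawn, is an epoxidation of an alkene by a peracid (the Prilezhaev reaction).

One group is the single change between the two: the hydroxymethyl member has a hydroxymethyl group on C1, the cyano member a cyano group on C1. Left-hand side of each: an alkene, with C1 and C4 doubly bonded and a methyl group on C4, plus trifluoroperacetic acid, whose chain runs from C7 through O8 and O5 to H5, with O2 doubly bonded to C7. Right-hand side of each: an epoxide, a three-membered ring of C1, C4 and O5, plus trifluoroacetic acid, with the former H5 now on O2. New on the right, for both members: C4-O5, C1-O5 and H5-O2. Gone: O5-O8 and O5-H5. C4-C1 drops to a single bond, C7-O2 drops to a single bond, and O8-C7 rises to a double bond. Note for later: the changed group sits directly on C1, one of the atoms whose bonds change, on both sides: on an alkene carbon at the left, on a ring carbon bonded to O5 at the right. Inside the group itself, in either member, no bond changes.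

Reactants and products keep the structures optimised at B3LYP-D3(BJ)/def2-SVP, at whichever level their energy is computed; lower means more negative or less positive, and a lower member is named only where the two differ by more than 1.0 kcal/mol; a reaction energy is, for both members, the difference between the separate, relaxed molecules of the two sides, left-hand side subtracted from right-hand side; the four reaction energies are electronic energies, computed for the gas phase.

The reaction energies at B3LYP/def2-SVP are -54.5 kcal/mol (the hydroxymethyl member) and -46.2 kcal/mol (the cyano member): the hydroxymethyl member is lower in reaction energy by 8.3 kcal/mol.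

For the reaction energy at B3LYP-D3(BJ)/def2-SVP the calculation returns -54.2 kcal/mol for the hydroxymethyl member and -46.1 kcal/mol for the cyano member, so that the hydroxymethyl member lies 8.1 kcal/mol lower.

On paper, the cyano member's reaction forwards and the hydroxymethyl member's backwards add up to an exchange, whose energy is the cyano member's reaction energy less the hydroxymethyl member's.

The shifts from B3LYP/def2-SVP to B3LYP-D3(BJ)/def2-SVP are +0.3 kcal/mol (the hydroxymethyl member) and +0.1 kcal/mol (the cyano member); the difference reads +8.3 kcal/mol at B3LYP/def2-SVP and +8.1 kcal/mol at B3LYP-D3(BJ)/def2-SVP and so changes by 0.2 kcal/mol.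

For this class the count runs over 756 pairs, which draw on 492 reactions: by size, reaction energies shift by 0.1 kcal/mol in the median and differences change by 0.1 kcal/mol; eight in ten differences change by no more than 0.2 kcal/mol; 426 pairs can be ranked at B3LYP/def2-SVP, and at B3LYP-D3(BJ)/def2-SVP the ranking is unchanged in 410, reversed in none and lost, as too close, in 16; this pair was itself counted for the class.

For one more pair from the class, take the difference at B3LYP-D3(BJ)/def2-SVP to be its value at B3LYP/def2-SVP: within 0.2 kcal/mol of that value eight times out of ten; in 410 of the 426 ranked pairs the lower member stays the same; in this class one reaction energy alone shifts no more than a difference changes: 0.1 kcal/mol against 0.1 kcal/mol in the median; whether either level is right in itself, these counts do not say.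

In this pair the difference changes by 0.2 kcal/mol, within the rule's 0.2 kcal/mol; the hydroxymethyl member stays the lower member, at B3LYP/def2-SVP and at B3LYP-D3(BJ)/def2-SVP.

How often such an estimate holds was counted on some computed cases of the class; for further cases it may hold less often.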